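What sits on the reacting atoms can be read off the reaction as drawn: `Br[C:1]([O:9][CH2:4][C:3]#[CH:5])=[CH2:6]>>Br[C:1](=[O:9])[CH2:6][CH:5]=[C:3]=[CH2:4]`. In the reactant, C1 carries a bromine atom and the oxygen O9, and a double bond joins it to C6, a methylene end. O9 links C1 to C4, a methylene carbon. C4 is bonded to C3, and a triple bond joins C3 to C5, which carries one hydrogen, so the alkyne stands at the end of the chain.

As drawn, from left to right, this step is a propargyl Claisen-type [3,3]-sigmatropic rearrangement to an allene.

What does the product look like? C1 still carries the bromine atom, and O9 is now joined to it by a double bond, so this end of the molecule is an acid bromide. C6 is a methylene carbon between C1 and C5. C5 carries one hydrogen and is double-bonded to C3, and C3 is double-bonded to C4, a methylene end. These three carbons make up the allene.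

Which bonds form and which break? Between the two structures, one bond forms and one breaks: C6-C5 forms, and O9-C4 breaks. The oxygen thus leaves the propargyl carbon C4, while it stays bonded to C1. The carbon C6, which had no bond to the alkyne, is now bonded to C5.

What happens to the bonds in between? C1-O9 rises to a double bond, and C4-C3 rises to a double bond. C6-C1 drops to a single bond. C3-C5 is a triple bond in the reactant and a double bond in the product.

What else do the reacting atoms bear? Bromine is the one substituent in the molecule other than hydrogen, and it stands on C1, next to both O9 and C6. C6 and C4 each carry two hydrogens, C5 carries one, and C3 carries none. Neither of the two carbons C6 and C5 that join bears any group beyond hydrogen, and C4, which loses the oxygen, bears only hydrogens and C3.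

Along the chain of the reactant the atoms run C6, C1, O9, C4, C3, C5. At the saddle point the reacting atoms form a ring of six atoms.

How far a bond has come means the share that it has made of its change in Wiberg bond order between the path's two ends; energies are electronic, at B3LYP-D3(BJ)/def2-SVP, in the gas phase, counted from the minimum at the reactant end of the path. 20.0 kcal/mol up to the saddle point, -36.1 kcal/mol from end to end of the path. At the saddle point C6-C5 measures 2.31 Å (bond order 0.28) and O9-C4 measures 1.79 Å (bond order 0.53).

35%: so far, on the mean, the two forming and breaking bonds have come at the saddle point; over 206 steps of the class, computed alike, the median is 39%, and the middle eight tenths run from 35% to 40%: this step lies at the lower edge of that span, within a point of its end. Up to a reaction energy of -23.6 kcal/mol, their median, these steps make up the more downhill half, with saddle points at a median of 38%; the other half at 40%: in this class the bonds have come less far at the saddle points of the more downhill steps; this step is of the more downhill half. Its class beside two others computed alike, in the order of their median reaction energies; each gives that median and the median of how far the bonds have come at the saddle points: a gas-phase insertion of a singlet carbene into the O-H bond of a single alcohol molecule, 86 steps: -65.5 kcal/mol, 48%; this step's class, 206 steps: -23.6 kcal/mol, 39%; a [2,3]-sigmatropic rearrangement of a propargylic sulfenate to an allenyl sulfoxide, 78 steps: +4.1 kcal/mol, 50%. Eight of ten or more of the steps of this step's class keep within 4 points of its median; allow for as much on a next step of the class; less far the more downhill that next step is. At the more reliable ωB97M-V/def2-TZVP the median reaction energy for the [2,3]-sigmatropic rearrangement of a propargylic sulfenate to an allenyl sulfoxide would be about -4 kcal/mol in place of +4.1 kcal/mol, so over half of the steps counted for it are downhill, not uphill.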